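The forecaster could see the two structures, the bonds that change, the level of theory, the medium and what was asked. It could see no number of the calculation. Partner A is `C[C:9](=[C:3]=O)[Si](C)(C)C`, which bears C3 and C9, and partner B is `[CH2:4]=[O:1]`, which bears O1 and C4. C9 carries a methyl group and a trimethylsilyl group, and C3 carries a doubly bonded oxygen. Two new bonds form, C9-C4 and C3-O1. C9-C3 drops to a single bond and C4-O1 drops to a single bond. The drawn product is a four-membered ring with one oxygen in it and a carbonyl group beside that oxygen.

Which new bond should come on faster? The forecaster reasoned that C3 would be strongly electrophilic between its two cumulated double bonds. It expected the lone pair of O1 to attack C3 at the start of the approach. The forecaster assumed that C9 would have to swing round toward C4 and that C9-C4 would therefore form later.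

What lengths should follow from that? The forecaster expected C3-O1 to be moderately short at the transition state. It expected C9-C4 to remain long there.

And the transition state as a whole? The forecaster concluded that one well developed bond and one bond only beginning would place the transition state centrally between reactants and product.

How high should the barrier be? The forecaster reasoned that uncatalysed additions of a ketene to a carbonyl compound would be slow and would need a barrier to match. It expected the trimethylsilyl group on C9 to lower that barrier somewhat by donating electron density toward C9.

The calculation can now speak, and the saddle point comes up for inspection. Its optimised structure has C9-C4 measuring 1.84 Å at the transition state. The forecast of 2.30 Å for C9-C4 is 0.46 Å longer than the calculated value. The other bond of the ring appears as C3-O1 measuring 2.26 Å. The forecast of 1.80 Å for C3-O1 is 0.46 Å shorter than the calculated value. The closed ring then has C9-C4 measuring 1.55 Å at the product end of the path and C3-O1 measuring 1.37 Å.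

By bond order is meant the Wiberg bond order in the IAO basis, by charge the IAO charge, at B3LYP-D3(BJ)/def2-SVP. In those terms, how far have the bonds travelled at the saddle point? The computed structure shows C9-C4 with a bond order of 0.57 at the transition state and C3-O1 with a bond order of 0.18. Beside them stand C9-C3 with a bond order of 1.30 and C4-O1 with a bond order of 1.33. C9-C4 has covered 57% of the way to its product bond order, and C3-O1 has covered 17% of the way to its product bond order. The blind forecast that C9-C4 would form later than C3-O1 does not hold. On average the two forming bonds stand at 37% of their change in bond order, and the same structure has a synchronicity of 0.46 at the transition state. As for the overall position of the transition state, the blind forecast that the transition state would be central does not hold: the transition state is early. Along the path C3-O1 lags behind C9-C4, and the path has a single stage.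

What happens to the charges on the way there? Partner B shows -0.36 e on O1 at the reactant end of the path, then -0.62 e on O1 at the transition state. Its carbon has 0.15 e on C4 at the reactant end of the path, then 0.09 e on C4 at the transition state. On partner A the calculation has 0.40 e on C3 at the reactant end of the path, then 0.53 e on C3 at the transition state. The other carbon of that partner has -0.47 e on C9 at the reactant end of the path, then -0.35 e on C9 at the transition state.

What does all this cost in energy? Energies are given in enthalpy at ωB97M-V/def2-TZVP//B3LYP-D3(BJ)/def2-SVP in the gas phase, unless something else is named, and a barrier is counted from the separated molecules. The step as a whole comes with a reaction energy in enthalpy between the separate, relaxed molecules of the two sides at ωB97M-V/def2-TZVP//B3LYP-D3(BJ)/def2-SVP in the gas phase that comes to -28.7 kcal/mol. Split by partner, the 14.7 kcal/mol of electronic energy to distort partner A, the 15.9 kcal/mol of electronic energy to distort partner B and the electronic interaction energy of -5.8 kcal/mol between them add up to the barrier of 24.8 kcal/mol in electronic energy above the separated molecules at B3LYP-D3(BJ)/def2-SVP in the gas phase. The electronic distortion energy of partner B at B3LYP-D3(BJ)/def2-SVP in the gas phase, 15.9 kcal/mol, is larger than that of partner A, 14.7 kcal/mol. The step has to pass a barrier of 26.0 kcal/mol in enthalpy above the separated molecules at ωB97M-V/def2-TZVP//B3LYP-D3(BJ)/def2-SVP in the gas phase. The blind forecast of 31.0 kcal/mol for the barrier in enthalpy above the separated molecules at ωB97M-V/def2-TZVP//B3LYP-D3(BJ)/def2-SVP in the gas phase lies 5.0 kcal/mol over the calculated value.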